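The question is what happens in `C[C:6]1(C)[CH:5]=[CH:4][C:9](c2ccccn2)=[CH:7][S:8]1>>C[C:6](C)=[CH:5]/[CH:4]=[C:9](/c1ccccn1)[CH:7]=[S:8]`: which bonds change, what the transition state looks like, how long the breaking bond is at that point and how high the barrier stands.

The forecaster reasoned that the thioaldehyde end of the product should hold a weakly bonded carbon-sulfur double bond, and it thought that this end would stabilize the product much less than a carbonyl would. As drawn, from left to right, this step is a six-electron ring opening of a 2H-thiopyran, in which the bond from sulfur to the saturated ring carbon breaks, to an open-chain thiocarbonyl compound with a cis middle double bond.

The structures can be read directly. The reactant is a six-membered ring holding one sulfur atom. C6 carries two methyl groups, and C9 carries a pyridine ring. S8-C6 breaks, and it is the one bond that does so. S8-C7 rises to a double bond, and so do C6-C5 and C4-C9. C5-C4 drops to a single bond, and C9-C7 does the same. The drawn product is an open chain, with S8 on C7 at one end and the two methyl groups on C6 at the other.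

The forecaster concluded that the opening should be endothermic or at best thermoneutral. It reasoned that such an opening should have a transition state resembling the product, and it concluded that this transition state should be late. The forecaster expected S8-C6 to be stretched well beyond a normal carbon-sulfur single bond at that point, and it expected the bond to be still short of dissociation. It argued that sulfur bonds should break over a longer span than oxygen bonds. The forecaster thought the two methyl groups on C6 would ease the cleavage somewhat. It judged that the barrier should come from the balance of this help against the poor thiocarbonyl product.

Now for the calculation, and for the one bond that breaks. How far has S8-C6 stretched at the saddle point? The optimised structures have S8-C6 at 1.87 Å at the reactant end of the path and S8-C6 at 2.72 Å at the transition state. The forecast of 2.45 Å for S8-C6 turned out 0.27 Å too short.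

Bonding at the saddle point comes next, and the charges are IAO charges and the bond orders are of Wiberg's kind, in the IAO basis, at B3LYP-D3(BJ)/def2-SVP. The calculation places S8-C6 with a bond order of 0.23 at the transition state. S8-C6 has covered 79% of the way to its product bond order. Beside it stand S8-C7 with a bond order of 1.63, C6-C5 with a bond order of 1.49 and C4-C9 with a bond order of 1.41. Then come C5-C4 with a bond order of 1.35 and C9-C7 with a bond order of 1.27. Where, then, does the saddle point sit on the path? The blind forecast that the transition state would be late holds: this is a late transition state. The path has a single stage.

How is charge placed on the two ends of the breaking bond? The sulfur end carries 0.19 e on S8 at the reactant end of the path and -0.06 e on S8 at the transition state. The carbon end carries -0.01 e on C6 at the reactant end of the path and 0.13 e on C6 at the transition state.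

Now the energies, beginning with the end points and closing on the barrier. Energies are given in electronic energy at ωB97M-V/def2-TZVP//B3LYP-D3(BJ)/def2-SVP in the gas phase and a barrier is counted from the reactant at its lowest located minimum, unless something else is named. The opening comes with a reaction energy of 20.7 kcal/mol at ωB97M-V/def2-TZVP//B3LYP-D3(BJ)/def2-SVP in the gas phase, in electronic energy, between the reactant and the product, each at its lowest located minimum.

Does the surrounding medium shift the barrier? Going from the gas phase to a conductor-like polarizable continuum model of toluene at B3LYP-D3(BJ)/def2-SVP, in electronic energy, moves the barrier, counted from the reactant at its lowest located minimum, by 0.2 kcal/mol: the two values count as about the same. Going from the gas phase to a conductor-like polarizable continuum model of acetonitrile at B3LYP-D3(BJ)/def2-SVP, in electronic energy, moves the barrier, counted from the reactant at its lowest located minimum, by 0.6 kcal/mol: the two values count as about the same.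

And how high is the barrier with each functional and basis set? With the saddle point and the minima on both sides kept as optimised at B3LYP-D3(BJ)/def2-SVP, the barrier in electronic energy above the reactant at its lowest located minimum in the gas phase comes to 23.2 kcal/mol at B3LYP-D3(BJ)/def2-SVP, 23.6 kcal/mol at B3LYP-D3(BJ)/def2-TZVP, 28.8 kcal/mol at ωB97X-D/def2-SVP, 29.7 kcal/mol at ωB97X-D/def2-TZVP and 31.0 kcal/mol at ωB97M-V/def2-TZVP. The blind forecast of 29.0 kcal/mol for the barrier in electronic energy above the reactant at its lowest located minimum at ωB97M-V/def2-TZVP//B3LYP-D3(BJ)/def2-SVP in the gas phase turned out 2.0 kcal/mol too low, which counts as a hit.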